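`c12cc(NS(C)(=O)=O)ccc1NC(=NS2(=O)=O)c1c([c:3]cn(CCC(C)C)c1=O)OC[CH:5]=[CH2:9]`

The reacting atoms C3 and C5 of `c12cc(NS(C)(=O)=O)ccc1NC(=NS2(=O)=O)c1c([c:3]cn(CCC(C)C)c1=O)OC[CH:5]=[CH2:9]>>c1(n(c[c:3]2[C@@H:5]([CH2:9])COc2c1C1=NS(=O)(c2c(ccc(c2)NS(C)(=O)=O)N1)=O)CCC(C)C)=O` lie in one molecule, and the neighbours of both can be read off the drawing. C3 bears the unpaired electron and belongs to a six-membered ring that also holds a nitrogen and a carbonyl group. One neighbour of C3 is a ring carbon carrying hydrogen and bonded to that nitrogen; the other is the ring carbon carrying the allyl ether oxygen. From this oxygen a methylene group leads to C5, which is joined by a double bond to the terminal carbon C9. The next ring carbon holds the fused ring system with the sulfonyl group, and the ring nitrogen carries a branched alkyl chain. In kind, the step is a five-membered ring closure by an aryl radical onto an allyl group. One bond forms, C5-C3. C9-C5 becomes single, and C9 bears the unpaired electron in the product. The product contains a new five-membered ring with the ether oxygen in it. How far apart are C5 and C3 at the transition state, and how long is C9-C5 there? The saddle point shows C5-C3 at 2.39 Å at the saddle and C9-C5 at 1.34 Å at the saddle. The reactant has a C9-C5 length of 1.32 Å at the reactant end of the path. The product has C9-C5 measuring 1.49 Å at the product end and C5-C3 at 1.52 Å in the path's last minimum. What is the barrier, and where does the step finish in energy? For the energies, the measure is gas-phase electronic energy, from the path's first minimum. The energies and coordinates are those of a neural network potential, OrbMol v2. The computation yields a 2.3 kcal/mol barrier. For the step as a whole it has a -38.3 kcal/mol reaction energy, between the path's two minima. The path started from one starting conformer. The potential mimics ωB97M-V with def2-TZVPD.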